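`[Pd+:6]([c:5]1c(C)c2c(ncnc2NNC(=O)c2ncccc2)s1)(<-[P:2](c1ccccc1)(c1ccccc1)c1ccccc1)<-[OH:1][B-:4](O)(O)[c:3]1sccc1>>[Pd:6]([c:3]1sccc1)([c:5]1c(c2c(s1)ncnc2NNC(c1ncccc1)=O)C)(<-[OH:1][B:4](O)O)<-[P:2](c1ccccc1)(c1ccccc1)c1ccccc1` From the far end, a pyridine ring carries a carbonyl group, and a hydrazine link joins that group to the pyrimidine ring of a fused thienopyrimidine, whose thiophene ring bears a methyl group and meets palladium Pd6 at C5. The phosphine is triphenylphosphine, bound through P2. The hydroxyl oxygen O1 also sits on Pd6 and leads to B4, which carries further hydroxyl groups and a thienyl ring. At the start C3 is bound to B4 and already reaches the fourth site on Pd6. The drawing shows a transmetalation from a bound boronate. A forecast from the drawing alone came first, and the calculation followed it. The neural network potential OrbMol v2 yielded both geometries and energies.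

The forecaster read the start as a neutral zwitterion, a cationic palladium holding a borate through O1, and judged that the borate boron made C3 strongly nucleophilic while the electron-rich thiophene ring could carry developing positive character there. It reasoned that little preparation was needed, as no ligand had to leave and C3 already held the site opposite P2. It pictured C3 migrating through a compact ring of Pd6, O1, B4 and C3, with B4 flattening towards a neutral boric acid that stayed on the metal through O1 as a weak ligand opposite the strong donor C5. It took the fused ring system on C5 as a spectator and the triphenylphosphine as a fixed ligand of limited influence. It placed the main cost in stretching C3-B4 within a strained ring, and it thought the barrier low. It expected the step to run clearly downhill as charge separation collapsed and a metal-carbon sigma bond formed, tempered by the weak O1 donor and the strain between neighbouring carbon groups. It judged the saddle fairly early, with Pd6-C3 already short and C3-B4 only moderately stretched.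

The geometry comes first, atom by atom. The bond Pd6-C3 is completed, and C3-B4 is lost. Pd6-C3 measures 2.10 Å at the saddle point, against 2.27 Å before the step and 2.03 Å after the step. The forecast of 2.20 Å for the forming bond at the transition state proved 0.10 Å too long. Before the step C3-B4 is 1.67 Å, at the saddle point 2.01 Å. For the breaking bond at the saddle point the forecast came to 1.90 Å, 0.11 Å too short. The potential was trained to match ωB97M-V/def2-TZVPD. The arrangement around the metal comes next. At the saddle point C3 stands opposite P2, and O1 opposite C5. At the transition state the angle P2-Pd6-C3 is 178°, after the step 174°. Pd6-O1 is 2.12 Å before the step and 2.14 Å at the saddle point. Attention then turns to boron. B4-O1 runs from 1.55 Å before the step to 1.48 Å at the transition state and to 1.40 Å after the step. The sum of the three oxygen-boron-oxygen angles at B4 is 330° before the step, 344° in the transition structure and 360° after the step. The energies close the account. The zero is the starting form, in gas-phase electronic energy, where nothing else is named. The step takes a climb of 6.7 kcal/mol in electronic energy to the saddle point. The path began from one initial conformer. On the barrier in electronic energy the forecaster named 9.0 kcal/mol, which is 2.3 kcal/mol too high. The step also carries a free energy barrier of 6.2 kcal/mol at 298 K (Grimme's treatment of low modes). The final form faces 15.1 kcal/mol in electronic energy for the reverse step. Counted from the start, the final form is 8.4 kcal/mol lower in electronic energy. The guess for the end minus the start in electronic energy, -18.0 kcal/mol, came out 9.6 kcal/mol too low. In free energy at 298 K the end lies at -9.3 kcal/mol against the start. Just this one step of the cycle was calculated.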